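`CC(=O)O[B:8](OC(C)=O)[CH2:9][C:1](C)=[O:3]`

A bond to be made, B8-O3, and a bond to be broken, B8-C9, define the reaction `CC(=O)O[B:8](OC(C)=O)[CH2:9][C:1](C)=[O:3]>>CC(=O)O[B:8](OC(C)=O)[O:3][C:1](C)=[CH2:9]`. As drawn, from left to right, this step is a 1,3-shift of boron from carbon to oxygen in an alpha-boryl ketone. The reactant, `C[C:1](=[O:3])[CH2:9][B:8](OC(C)=O)OC(C)=O`, is an open chain with no ring. Its ketone carbon C1 carries a methyl group, a double bond to O3 and a single bond to the methylene carbon C9. C9 bears two hydrogens and links C1 to the boron atom B8. B8 has three neighbours as drawn: C9 and two oxygen atoms, one from each of two acetoxy groups. O3 has C1 as its only neighbour. The four reacting atoms thus lie in the sequence B8, C9, C1, O3, with boron and the carbonyl oxygen at the two ends of that sequence. The new B8-O3 bond joins these two ends, and the B8-C9 bond is lost from the other side of boron. Between them, the C9-C1 bond rises to a double bond and the C1-O3 bond drops to a single bond. The methyl group on C1 and the two acetoxy groups on B8 keep their attachments, and no atom in either structure carries a formal charge. The product, `[CH2:9]=[C:1](C)[O:3][B:8](OC(C)=O)OC(C)=O`, has a new carbon-carbon double bond that ends in the methylene group C9. O3 now bridges C1 and B8, and boron now bears three oxygen atoms and no carbon. Barriers from the reactant at its lowest located minimum, in electronic energy, in the gas phase, on geometries optimised at B3LYP-D3(BJ)/def2-SVP. At B3LYP/def2-SVP this step's barrier is 14.8 kcal/mol, at B3LYP-D3(BJ)/def2-SVP 15.4 kcal/mol: a move by +0.6 kcal/mol. That move has a median of +0.9 kcal/mol in its class (41 steps computed alike) and runs from +0.1 kcal/mol to +1.4 kcal/mol in eight of ten: this step lies inside that span. Add the class's median to a barrier at B3LYP/def2-SVP: in eight of ten or more of these steps the sum lay within 0.8 kcal/mol of the barrier at B3LYP-D3(BJ)/def2-SVP; on a next step of the class allow for as much. For this step the sum is 15.7 kcal/mol and the barrier at B3LYP-D3(BJ)/def2-SVP 15.4 kcal/mol: 0.3 kcal/mol apart, within the allowance; with nothing added the two barriers lie 0.6 kcal/mol apart; this step is itself among the 41 steps counted.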